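The forecaster could see the structures, the list of bonds that change, the level and the medium, and it saw no number of the calculation. The reaction as drawn is `CCS[C@@](C)([N@@H+:8]1C[C@H](C)C[C@@H]2CCC[C@@H](C(N)=S)[C@@H]21)[O-:9].[c:5]1(cccc[nH:3]1)=[O:10]>>C(C)S[C@]([OH:9])([N:8]1[C@@H]2[C@@H](CCC[C@H]2C(=S)N)C[C@H](C1)C)C.[OH:10][c:5]1[n:3]cccc1`.

What happens here is a proton relay via 2-pyridone which converts a zwitterionic tetrahedral adduct into the neutral one.

What do the drawings themselves settle? In the reactants N8 carries H8 and a positive charge, and O9 carries a negative charge. N8 and O9 sit on one carbon. In the pyridone H3 sits on N3, and O10 is bonded to C5 by a double bond. In the products the former H3 sits on O9 and the former H8 sits on O10, and the charges are gone. Two bonds form, O9-H3 and H8-O10. Two bonds break, N8-H8 and N3-H3.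

How high should the barrier be? The forecaster reasoned that charges separated on atoms bonded to the same carbon would be very unfavourable. It expected a high-lying, shallow minimum for the reactants. It concluded that the step would be strongly downhill and that the barrier would be very small. It thought any barrier would come mostly from coordinating the two proton motions.

Which proton should have gone further at the transition state? The forecaster reasoned that O9 would be by far the strongest base present and that N3-H3 would be fairly acidic. It expected H3 to move first. H3 should sit essentially on O9 in the transition state. The forecaster pictured a ring whose O10 would be strongly basic. That oxygen should then pull H8 off N8. H8-O10 should be long at the saddle point. The forecaster argued, mistakenly, that an early, downhill step would keep that distance from being very long; an early transition state in fact leaves a forming bond longer.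

What does the energy look like? Coordinates and energies are those of a neural network potential named OrbMol v2. Counting starts at the minimum on the reactant side, in gas-phase electronic energy, unless said otherwise; at the start of the path the molecules lie together as one complex. This step has a -3.8 kcal/mol reaction energy between the two end minima, the products staying together as one complex. The calculation returns a 4.4 kcal/mol barrier. The blind forecast of 2.5 kcal/mol for the barrier was 1.9 kcal/mol too low. The barrier belongs to one initial conformer.

Where does H3 sit at the saddle point? Wiberg bond orders were computed with GFN2-xTB. On the nitrogen side the computation returns N3-H3 of length 1.05 Å in the path's first minimum and N3-H3 measuring 1.35 Å at the transition state. The two contacts of H3 there carry a bond order of 0.37 for N3-H3 and a bond order of 0.51 for O9-H3. On the oxygen side the optimised structures have an O9-H3 length of 1.15 Å at the transition state and O9-H3 measuring 0.99 Å at the product end of the path. The blind forecast of 1.05 Å for O9-H3 in the transition state turned out 0.10 Å too short.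

And where does H8 sit? Its two contacts at the saddle point carry a bond order of 0.71 for N8-H8 and a bond order of 0.16 for H8-O10. The carbonyl side of the pyridone shows a bond order of 1.40 for O10-C5. On the nitrogen side of H8 the computed geometries have an N8-H8 length of 1.04 Å at the start of the path and N8-H8 measuring 1.09 Å in the transition state. N8-H8 in the transition structure, 1.09 Å, is shorter than N3-H3, 1.35 Å. On the oxygen side of H8 the structures have an H8-O10 length of 1.54 Å at the saddle point and H8-O10 measuring 0.99 Å at the product end of the path. The blind forecast of 1.40 Å for H8-O10 at the saddle came out 0.14 Å too short. The potential imitates ωB97M-V/def2-TZVPD. A fit to DFT on similar steps lowered the energy of the saddle point by three tenths of a kcal/mol.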